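`C[CH3:8].C=[C:2]=[CH:3][CH:6]=[CH2:5]`

What has to be made, and what has to be given up? Two bonds form: C5-H8 and C8-C2. One bond breaks: C8-H8. That is read directly from the drawn reaction, `C[CH3:8].C=[C:2]=[CH:3][CH:6]=[CH2:5]>>C=[C:2](/[CH:3]=[CH:6]\[CH3:5])[CH2:8]C`.

The partners are `C[CH3:8]` and `C=[C:2]=[CH:3][CH:6]=[CH2:5]`, and they end as a single molecule, `C=[C:2](/[CH:3]=[CH:6]\[CH3:5])[CH2:8]C`. In the saturated partner, C8 carries H8. In the unsaturated partner, C2 is doubly bonded on both sides, to an unlabelled methylene end and to C3; C3 is singly bonded to C6, and C6 is doubly bonded to the terminal C5. The hydrogen H8 goes to C5, and the carbon it leaves, C8, goes to C2. The drawn product also asks for a shift within the chain: C2-C3 drops to a single bond, C3-C6 rises to a double bond, and C5-C6 drops to a single bond. Counting round the atoms C8, H8, C5, C6, C3 and C2 gives the ring of six atoms that the reacting atoms form at the transition state.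

The drawing tells nothing beyond that. Does the path pass through any intermediate? Where on it does the transition state lie? How far has each of the three bonds come there? How high is the barrier?

To follow the bonds a yardstick is needed: by bond order is meant the Wiberg bond order in the IAO basis. The energies need a convention as well: what follows is electronic energy at B3LYP-D3(BJ)/def2-SVP in the gas phase wherever nothing else is named, with each barrier counted from the complex of the two partners.

As for the course as a whole, the path runs in one stage.

Now to the reactant end. What must be known there is where H8 stands between its two carbons, how wide the gap between C8 and C2 is, and what the energy is. In the calculation, at 2% of the stretch of the path in which the bonds change the electronic energy at B3LYP-D3(BJ)/def2-SVP in the gas phase is 25.2 kcal/mol above the complex of the two partners, with C5-H8 at 1.91 Å (bond order 0.05), C8-C2 at 2.51 Å (0.04), C8-H8 at 1.07 Å (0.89).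

The next thing to locate is the top. Along the path, the transition state lies at 36% of the stretch of the path in which the bonds change. What do the three bonds look like there? The computed structure answers that at 36% of the stretch of the path in which the bonds change the electronic energy at B3LYP-D3(BJ)/def2-SVP in the gas phase is 51.6 kcal/mol above the complex of the two partners, with C5-H8 at 1.36 Å (bond order 0.48), C8-C2 at 2.32 Å (0.36), C8-H8 at 1.43 Å (0.43). As a measure of position, judged by how far the bond changes have come, the transition state is central. Can anything be said about the two bonds that involve C8? On that matter, at the transition state, C8-C2 is less advanced than C8-H8.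

How much does the top cost? The path's own value is a 51.6 kcal/mol barrier in electronic energy above the complex of the two partners at B3LYP-D3(BJ)/def2-SVP in the gas phase. A sceptic asks for a second opinion on the same geometry, and that opinion is a 56.5 kcal/mol barrier in electronic energy above the complex of the two partners at ωB97M-V/def2-TZVP//B3LYP-D3(BJ)/def2-SVP in the gas phase.

What remains is the product end. There the thing to look at is the carbon-carbon distance between C8 and C2, next to the distance of H8 from the carbon it has left. Near the close of the stretch, at 98% of the stretch of the path in which the bonds change the electronic energy at B3LYP-D3(BJ)/def2-SVP in the gas phase is 4.4 kcal/mol above the complex of the two partners, with C5-H8 at 1.08 Å (bond order 0.93), C8-C2 at 1.87 Å (0.90), C8-H8 at 2.03 Å (0.02).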